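We begin with what the forecaster could see: the structures as drawn, the bonds that change, the level and the medium. It saw no number of the calculation, and neither do we yet. On the board stands the reaction: `[H]/N=[C:7](\[C:1](C)=[C:5]=[C:6]=C)[NH2:4]>>C=[CH:6][C:5]#[C:1]C.N=[C:7]=[NH:4]`.

Let us read it slowly, atom by atom. C7 carries two nitrogens: N4, which holds H4, and an imine nitrogen. C7 is also joined to C1. C1 bears a methyl group and opens the cumulene chain C1, C5, C6, and that chain finishes in a methylene group. On the right we find two fragments, an enyne and a carbodiimide. C6-H4 forms, and both N4-H4 and C7-C1 break. C7-N4 rises to a double bond, C1-C5 rises to a triple bond, and C5-C6 drops to a single bond. Trace the atoms H4, N4, C7, C1, C5, C6 around the board and the reacting atoms close a ring of six.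

The forecaster judged the step a retro-ene fragmentation, one motion through that ring. It reasoned that a strong carbon-carbon bond and N4-H4 would both have to be largely disrupted before the new pi systems paid back. The forecaster thought the payback good in this case. It argued that a cumulene turning into a conjugated enyne should give energy back. The forecaster concluded that the barrier should stand somewhat below that of a plain hydrocarbon retro-ene. It expected a saddle point central between reactant and products. The forecaster guessed a distance for the forming C6-H4 and a distance for the breaking C7-C1.

Now we turn to the calculation. The saddle point has a single imaginary frequency of 1387i cm-1, and along the path the bonds change in one stage. How high does it stand? Let us fix our terms: barriers are counted from the minimum at the reactant end of the path; unless something else is named they are given in electronic energy, in the gas phase, at ωB97M-V/def2-TZVP//B3LYP-D3(BJ)/def2-SVP. On those terms the climb comes out as a barrier in electronic energy above the minimum at the reactant end of the path at ωB97M-V/def2-TZVP//B3LYP-D3(BJ)/def2-SVP in the gas phase that comes to 64.1 kcal/mol. The blind forecast of 38.0 kcal/mol for the barrier in electronic energy above the minimum at the reactant end of the path at ωB97M-V/def2-TZVP//B3LYP-D3(BJ)/def2-SVP in the gas phase came out 26.1 kcal/mol too low. For the step as a whole we write beside it a reaction energy of 11.9 kcal/mol in electronic energy between the minima at the two ends of the path at ωB97M-V/def2-TZVP//B3LYP-D3(BJ)/def2-SVP in the gas phase.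

Next, let us look at the ring itself. The bond that H4 leaves has N4-H4 at 1.01 Å at the reactant end of the path and then N4-H4 at 1.37 Å at the transition state. The bond that H4 makes shows C6-H4 at 1.32 Å, and the enyne completes it with C6-H4 at 1.10 Å at the product end of the path. The blind forecast of 1.45 Å for C6-H4 at the transition state came out 0.13 Å too long. The carbon-carbon bond that ties the two fragments offers C7-C1 at 1.50 Å at the reactant end of the path and then C7-C1 at 2.10 Å at the transition state. The forecast of 2.05 Å for C7-C1 came out 0.05 Å too short, which counts as a hit.

How far has each bond come? We need a measure for that question: by bond order is meant the Wiberg bond order in the IAO basis, by charge the IAO charge, at B3LYP-D3(BJ)/def2-SVP. Around the hydrogen the saddle point carries a C6-H4 bond order of 0.46 at the transition state and an N4-H4 bond order of 0.40. The bond order of N4-H4 at the transition state, 0.40, and that of C7-C1, 0.38, are about the same. Along the rest of the ring we read a C7-N4 bond order of 1.59 at the transition state, a C1-C5 bond order of 2.25 and a C5-C6 bond order of 1.41. Let us also write down the charges on the hydrogen and its new partner. The calculation has H4 with a charge of 0.26 e at the reactant end of the path and then H4 with a charge of 0.22 e at the transition state. For the carbon it has C6 with a charge of -0.02 e at the reactant end of the path and then C6 with a charge of -0.15 e at the transition state. Now the motion at the saddle point. Of the stretching of the three forming and breaking bonds in the imaginary mode, C6-H4 makes up 46%; of the stretching of the three forming and breaking bonds in the imaginary mode, N4-H4 makes up 53%; of the stretching of the three forming and breaking bonds in the imaginary mode, C7-C1 makes up 2%. Finally we set each bond against its own destination. C6-H4 has covered 50% of the way to its product bond order at the transition state, and N4-H4 has covered 56% of the way to its product bond order. C7-C1 has covered 63% of the way to its product bond order. On average the three forming and breaking bonds stand at 56% of their change in bond order. The blind forecast that the transition state would be central holds: the saddle point is central.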